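Starting from the diene `[CH2:8]=[CH:5][CH:2]=[CH2:6]` and the aldehyde `Fc1cc(F)cc(C[CH:1]=[O:9])c1`, how high are the barriers of the exo path and the endo path, and what sets their transition states apart?

Both paths begin with these two molecules and end in the same ring skeleton. The diene is a chain of four carbons, C8, C5, C2 and C6, with double bonds at C8-C5 and C2-C6 and a single bond at C5-C2. In the aldehyde, C1 carries the doubly bonded O9 and a methylene group, and that methylene bears a benzene ring with two fluorine atoms.

Two bonds form on each path. C8-C1 forms between one end of the diene and the carbonyl carbon, and C6-O9 forms between the other end of the diene and the carbonyl oxygen. In the product, C8-C5 is a single bond, C2-C6 is a single bond and C1-O9 is a single bond, while C5-C2 has become a double bond. The new ring holds C1, C8, C5, C2, C6 and O9: six atoms, five of them carbon and one oxygen. The methylene group, the benzene ring and the fluorine atoms take part in neither new bond, and every atom of the two starting molecules ends up in the product.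

The bonds offer no fork, then: the two paths differ by name. The exo path ends in `Fc1cc(F)cc(C[C@@H:1]2[CH2:8][CH:5]=[CH:2][CH2:6][O:9]2)c1` and the endo path in `Fc1cc(F)cc(C[C@H:1]2[CH2:8][CH:5]=[CH:2][CH2:6][O:9]2)c1`. These two drawings carry the same atoms and the same connections, and they are mirror images, with opposite configurations at C1, which now has four different substituents. The hand drawn is arbitrary, since each path gives both enantiomers. At each transition state the reacting atoms form a ring of six atoms, exo on the one path and endo on the other.

That leaves four open questions. How high is each barrier? Do the two barriers stand apart by a gap that can be named? How far have C8-C1 and C6-O9 come at each transition state, and do the charges on the atoms of these bonds tell the paths apart? And what of the energy of the two products?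

Unless the sentence names something else, read every energy as electronic energy at ωB97M-V/def2-TZVP on geometries from B3LYP-D3(BJ)/def2-SVP in the gas phase and every barrier as measured from the separated molecules.

Setting the two saddle points side by side, the barrier in electronic energy above the separated molecules at ωB97M-V/def2-TZVP//B3LYP-D3(BJ)/def2-SVP in the gas phase on the exo path, 24.3 kcal/mol, and that on the endo path, 23.6 kcal/mol, are about the same. As for the gap between them, the barrier in electronic energy above the separated molecules at ωB97M-V/def2-TZVP//B3LYP-D3(BJ)/def2-SVP in the gas phase of the endo path and that of the exo path lie 0.7 kcal/mol apart, which counts as about the same. On the verdict between the two routes, the endo path and the exo path lie too close to name a winner.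

The next question concerns the structures at the two saddle points. Charges are IAO charges and bond orders are Wiberg bond orders in the IAO basis, at B3LYP-D3(BJ)/def2-SVP. As for the position on each path, the transition state is central in both paths. For the two new bonds and the four atoms that carry them, the two paths are about the same in the share of its change in bond order that C8-C1 has made, the share of its change in bond order that C6-O9 has made, the charge on C8, the charge on C6, the charge on C1 and the charge on O9, all at the transition state.

The product side comes next, with the two ring compounds set against the separate starting molecules. Here the reaction energy in electronic energy between the separate, relaxed molecules of the two sides at ωB97M-V/def2-TZVP//B3LYP-D3(BJ)/def2-SVP in the gas phase on the exo path, -29.2 kcal/mol, and that on the endo path, -29.3 kcal/mol, are about the same. The small gap between the enantiomers can only come from the conformers computed.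

One further comparison of the two saddle points remains. The barrier in electronic energy above the separated molecules at B3LYP-D3(BJ)/def2-SVP in the gas phase on the exo path, 18.4 kcal/mol, is higher than that on the endo path, 17.2 kcal/mol.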